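On seeing the structures, the forecaster thought of a fragmentation through four centres. The reactant is `CC(=O)C(N)(O)O`, written with labels as `C[C:9](=O)[C:7](O)(O)[NH2:8]`. C7 carries two hydroxyl groups and the amino nitrogen N8, and it is joined to the acetyl carbonyl carbon C9. In the step, N8-H8 breaks, C9-H8 forms, C7-C9 breaks, and C7-N8 rises to a double bond. The products are `[NH:8]=[C:7](O)O` and `C[CH:9]=O`. The reacting atoms H8, N8, C7 and C9 form a ring of four atoms at the transition state.

The forecaster reasoned that a hydrogen transfer through such a small ring would be intrinsically costly. It reasoned that the migrating hydrogen would have to bridge two atoms set at an acute angle, and that the orbitals of the breaking bonds would overlap poorly with the carbonyl pi system. The forecaster thought that the lone pairs of the two hydroxyl groups on C7 would give some relief. They were expected to support the developing double bond to nitrogen and to push electron density toward the bond being cleaved. The forecaster judged that the carbonyl carbon should accept the hydrogen reasonably well, since it pictured that carbon as electrophilic. The barrier was nevertheless expected to lie in the range that the forecaster thought typical of four-centre eliminations. As to geometry, the hydrogen was expected to sit roughly midway between nitrogen and carbon, somewhat closer to nitrogen. The forecaster argued that both bond breaking and bond making would be under way with neither complete, and that the reaction would probably be close to thermoneutral. From this the forecaster concluded that the transition state should be central.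

The geometry of the optimised saddle point comes next, beginning with the migrating hydrogen. On the carbon side, the structure has a C9-H8 distance of 1.26 Å at the transition state, against a C9-H8 distance of 1.12 Å at the product end of the path. For this contact, the blind forecast of 1.45 Å for C9-H8 at the transition state came out 0.19 Å too long. On the nitrogen side, the starting value is an N8-H8 distance of 1.02 Å at the reactant end of the path, and the saddle point shows an N8-H8 distance of 1.50 Å at the transition state. The forecast of 1.30 Å for N8-H8 came out 0.20 Å too short. The carbon-carbon bond of the ring goes from a C7-C9 distance of 1.56 Å at the reactant end of the path to a C7-C9 distance of 1.72 Å at the transition state.

How far each bond has come is a matter of bond orders, and a convention is needed: by bond order is meant the Wiberg bond order in the IAO basis, by charge the IAO charge, at B3LYP-D3(BJ)/def2-SVP. By that count, C9-H8 has made 61% of its change in bond order at the transition state, and N8-H8 has made 68% of its change in bond order. For the cleaving skeleton bond, C7-C9 has made 31% of its change in bond order. The analysis also reports that along the path N8-H8 changes before C7-C9 and that along the path the bonds change in one stage. Over the whole set, the three forming and breaking bonds have made 53% of their change in bond order on average at the transition state. Regarding the place of the saddle point on the path, the blind forecast that the transition state would be central holds: the transition state is central.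

What remains is the energy, and here too the convention is stated once: what follows is electronic energy at ωB97M-V/def2-TZVP on geometries from B3LYP-D3(BJ)/def2-SVP in the gas phase wherever nothing else is named, with each barrier counted from the minimum at the reactant end of the path. Between its two ends the step has a reaction energy of 9.3 kcal/mol in electronic energy between the minima at the two ends of the path at ωB97M-V/def2-TZVP//B3LYP-D3(BJ)/def2-SVP in the gas phase. At this level and between these minima, the step is more uphill than the nearly thermoneutral one that the forecaster expected. The calculation gives a barrier in electronic energy above the minimum at the reactant end of the path at ωB97M-V/def2-TZVP//B3LYP-D3(BJ)/def2-SVP in the gas phase that comes to 94.9 kcal/mol. Set against this height, the blind forecast of 52.0 kcal/mol for the barrier in electronic energy above the minimum at the reactant end of the path at ωB97M-V/def2-TZVP//B3LYP-D3(BJ)/def2-SVP in the gas phase came out 42.9 kcal/mol too low.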